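The reaction is `[H]/[C-:7]=[N+:1](\N)C=O.[CH4:9]>>N[N:1](C=O)[CH2:7][CH3:9]`. The first partner, `[H]/[C-:7]=[N+:1](\N)C=O`, is drawn with a formal negative charge on the carbon C7 and a formal positive charge on the nitrogen N1, the two joined by a double bond; N1 also bears an amino group and a formyl group, and C7 carries one hydrogen. The second partner is methane, `[CH4:9]`, of which only the carbon C9 and one hydrogen, H9, take part. In the product `N[N:1](C=O)[CH2:7][CH3:9]` the carbon C7 holds both the former H9 and C9, so an ethyl group now stands on N1 and the formal charges are gone. Read off the drawings, C7-H9 forms, C7-C9 forms, and C9-H9 breaks: C7 enters a carbon-hydrogen bond of methane. The bond C7-N1 drops to a single bond. The atoms C7, H9 and C9 make a three-membered ring at the transition state, and N1 stands outside that ring.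

How high is the climb to that ring, and what does the insertion give back? For the energies, the level is ωB97M-V/def2-TZVP//B3LYP-D3(BJ)/def2-SVP in the gas phase and the energies are given in electronic energy, unless something else is named; a barrier is counted from the complex of the two partners. For this pair of partners the calculation finds a 24.1 kcal/mol barrier in electronic energy above the complex of the two partners at ωB97M-V/def2-TZVP//B3LYP-D3(BJ)/def2-SVP in the gas phase. Across the whole path comes a reaction energy of -60.7 kcal/mol in electronic energy between the minima at the two ends of the path at ωB97M-V/def2-TZVP//B3LYP-D3(BJ)/def2-SVP in the gas phase. As to where the saddle point lies on the path, this is a central transition state.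

What could have been said of this barrier from related reactions alone? The members of the class share this much: C7-H9 and C7-C9 form, C9-H9 breaks, and C7-N1 changes its bond order, from two reactant molecules, in the RGD1 data set, computed anew at B3LYP-D3(BJ)/def2-SVP. Nothing else is shared by rule. The numbers of the class are counted over 36 of the reactions of this class from the RGD1 data set that we have computed anew, each with a path of our own that joins its two ends. Counted over these reactions, the anchor is a median barrier of the class of 29.7 kcal/mol in electronic energy above the complex of the two partners. Beside it stands a median reaction energy of the class of -51.1 kcal/mol in electronic energy. Applied to the present case, the class card's estimate of 29.8 kcal/mol for the barrier in electronic energy above the complex of the two partners at ωB97M-V/def2-TZVP//B3LYP-D3(BJ)/def2-SVP in the gas phase, made without this reaction, came out 5.7 kcal/mol too high. How reliable is such a card over its own reactions? The test in which the members are left out one by one yields a mean absolute error of 5.3 kcal/mol for the card's own estimate of the barrier in electronic energy (the median of the other members), each member left out in turn, and for 33% of the members the left-out estimate lies within two kcal/mol of the calculated barrier.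

The same question can be put to the geometry of the three-membered ring. How long are the changing bonds at the saddle points of the related reactions? For the new bond to hydrogen the card has a median C7-H9 length of 1.22 Å at the transition states of the class and a 10th-percentile C7-H9 length of 1.18 Å. For the new carbon-carbon bond it has a 90th-percentile C7-C9 length of 2.43 Å. Turned into estimates for this reaction, the class card's estimate of 1.22 Å for C7-H9 at the transition state, made without this reaction, came out 0.01 Å too short. For the carbon-carbon contact, the class card's estimate of 2.30 Å for C7-C9 at the transition state, made without this reaction, came out 0.11 Å too long. For the methane bond that is given up, the class card's estimate of 1.45 Å for C9-H9 at the transition state, made without this reaction, came out 0.10 Å too long. The optimised saddle point of this reaction itself has 1.23 Å for C7-H9 and 2.19 Å for C7-C9 and 1.35 Å for C9-H9 at the transition state.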